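How high is the barrier of this step at each of three levels of theory, when the structures were optimised at only one of them?

In `C1C[N+:9]([O-:8])=[CH:2]C1` a five-membered ring holds N9 and C2, joined by a double bond. N9 carries a formal positive charge and bears O8, which carries a formal negative charge, while C2 bears one hydrogen and is bonded to a ring methylene group. In `C[C:5](C=O)=[CH2:7]` C5 bears a methyl group and a formyl group, and its double bond runs to C7, a methylene end. The step as drawn is `C1C[N+:9]([O-:8])=[CH:2]C1.C[C:5](C=O)=[CH2:7]>>C[C@@:5]1(C=O)[C@@H:2]2CCC[N:9]2[O:8][CH2:7]1`. As drawn, from left to right, this step is a 1,3-dipolar cycloaddition of a nitrone to an alkene.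

Two bonds form, C2-C5 and O8-C7, so a new five-membered ring closes through C2, C5, C7, O8 and N9. C2-N9 and C5-C7 each drop to a single bond. In the product, C5 bears the methyl group, the formyl group, C2 and C7. At the saddle point the reacting atoms form a ring of five atoms, the shape is endo, and the formyl C=O is s-trans to the reacting C5-C7 double bond. That saddle point and the minima on both sides were optimised at B3LYP-D3(BJ)/def2-SVP in the gas phase; every other level is a single point on those structures.

How high is the barrier at the level of the geometry, and what is the energy of the reaction? What does each other level give for this same saddle point?

The level is B3LYP-D3(BJ)/def2-SVP in the gas phase, the energies are given in electronic energy and a barrier is counted from the separated molecules, unless something else is named. The calculation arrives at a 2.2 kcal/mol barrier in electronic energy above the separated molecules at B3LYP-D3(BJ)/def2-SVP in the gas phase. Between the two sides of the step stands a reaction energy of -21.2 kcal/mol in electronic energy between the separate, relaxed molecules of the two sides at B3LYP-D3(BJ)/def2-SVP in the gas phase.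

Next comes PBE0-D3(BJ)/def2-SVP, with the basis set of the geometry's level and another functional. How high is the saddle point from each of two starting points? This step has a 0.3 kcal/mol barrier in electronic energy above the separated molecules at PBE0-D3(BJ)/def2-SVP//B3LYP-D3(BJ)/def2-SVP in the gas phase and an 8.9 kcal/mol barrier in electronic energy above the complex of the two partners at PBE0-D3(BJ)/def2-SVP//B3LYP-D3(BJ)/def2-SVP in the gas phase. Keep basis-set superposition in mind: with a double-zeta basis, partners that sit close use each other's basis functions, so the complex and the saddle point both come out a few kcal/mol too low relative to the separated molecules. Set against B3LYP-D3(BJ)/def2-SVP, PBE0-D3(BJ)/def2-SVP//B3LYP-D3(BJ)/def2-SVP lowers the barrier, counted from the separated molecules, by 1.9 kcal/mol; both barriers are in electronic energy in the gas phase. The step also shows a reaction energy of -28.1 kcal/mol in electronic energy between the separate, relaxed molecules of the two sides at PBE0-D3(BJ)/def2-SVP//B3LYP-D3(BJ)/def2-SVP in the gas phase.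

Now the third level, where the functional and the basis set both differ from those of the geometry's level. Here the saddle point carries an 8.7 kcal/mol barrier in electronic energy above the separated molecules at ωB97X-D/def2-TZVP//B3LYP-D3(BJ)/def2-SVP in the gas phase. Set against B3LYP-D3(BJ)/def2-SVP, ωB97X-D/def2-TZVP//B3LYP-D3(BJ)/def2-SVP raises the barrier, counted from the separated molecules, by 6.5 kcal/mol; both barriers are in electronic energy in the gas phase. For the two sides of the step, the remaining number is a reaction energy of -21.7 kcal/mol in electronic energy between the separate, relaxed molecules of the two sides at ωB97X-D/def2-TZVP//B3LYP-D3(BJ)/def2-SVP in the gas phase.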